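`COC/[C:4](C)=[S+:9]/[O-:6].COC(=O)[CH:8]=[CH2:1]>>COC[C@@:4]1(C)[S:9][O:6][C@@H:8](C(=O)OC)[CH2:1]1`

`C/[C:4](C1CC1)=[S+:9]\[O-:6].COC(=O)[CH:8]=[CH2:1]>>COC(=O)[C@@H:8]1[O:6][S:9][C@:4](C)(C2CC2)[CH2:1]1`

The two reactions drawn here belong to one class: read from left to right, each is a 1,3-dipolar cycloaddition of a sulfine (a thiocarbonyl oxide) to an alkene.

The methoxymethyl member and the cyclopropyl member use the same alkene and the same reacting core. In the alkene, a methyl acrylate, C8 carries the ester group and C1 is the bare methylene end of the double bond. In the sulfine, C4 is double-bonded to S9, and S9 carries O6; as drawn, S9 has a formal positive charge and O6 a formal negative one. C4 carries a methyl group in both. In both reactions two bonds form: C4-C1 joins the sulfine carbon to the methylene end, and O6-C8 joins the sulfine oxygen to the ester-bearing carbon. No bond breaks as drawn; C4-S9 drops to a single bond and C1-C8 drops to a single bond. The one change is the second group on C4, an atom that gains a bond: the methoxymethyl member has a methoxymethyl group there, and the cyclopropyl member has a cyclopropyl group, a three-membered carbon ring joined directly to C4. Each product is a neutral five-membered ring running C4, S9, O6, C8, C1, with sulfur and oxygen side by side. C4 holds the methyl group and the varied group, C8 holds the ester group, and both are stereocentres.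

Both members' barriers are counted from the separated molecules; the numbers compared are electronic energies in the gas phase; no structure is optimised anew for either level: the geometries are those of B3LYP-D3(BJ)/def2-SVP; at 1.0 kcal/mol or less a gap counts as too close to call.

At B3LYP-D3(BJ)/def2-SVP the calculation gives 6.3 kcal/mol for the methoxymethyl member and 7.4 kcal/mol for the cyclopropyl member; the methoxymethyl member's is the lower by 1.1 kcal/mol.

At B3LYP-D3(BJ)/def2-TZVP one finds a barrier of 17.1 kcal/mol for the methoxymethyl member and of 17.0 kcal/mol for the cyclopropyl member; the gap, 0.1 kcal/mol, is too close to call.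

Between B3LYP-D3(BJ)/def2-SVP and B3LYP-D3(BJ)/def2-TZVP the two barriers move by +10.8 kcal/mol (the methoxymethyl member) and +9.6 kcal/mol (the cyclopropyl member); taken as the cyclopropyl member's barrier less the methoxymethyl member's, the gap is +1.1 kcal/mol at B3LYP-D3(BJ)/def2-SVP and -0.1 kcal/mol at B3LYP-D3(BJ)/def2-TZVP, a move of 1.2 kcal/mol.

Across 436 counted pairs of 356 reactions in this class, by size, the median move is 9.1 kcal/mol for a barrier and 0.9 kcal/mol for a gap, and eight gaps of ten move by 1.5 kcal/mol or less; where the gap is called at B3LYP-D3(BJ)/def2-SVP, in 297 pairs, the order holds at B3LYP-D3(BJ)/def2-TZVP in 243, turns in none and is too close to call in 54; this pair is among those counted.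

Where a further pair of the class comes in, what the gap is at B3LYP-D3(BJ)/def2-SVP serves as the estimate at B3LYP-D3(BJ)/def2-TZVP, and 1.5 kcal/mol is what eight of ten keep within; against a gap's 0.9 kcal/mol, a barrier's own median move is 9.1 kcal/mol: twice as much or more; how true either level is lies outside these numbers.

Here the gap moves by 1.2 kcal/mol and so lies within the 1.5 kcal/mol that eight of ten keep; the order of the two is called at B3LYP-D3(BJ)/def2-SVP and too close to call at B3LYP-D3(BJ)/def2-TZVP.

How often such an estimate holds was counted on some computed cases of the class; for further cases it may hold less often.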